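The drawing puts two methyl groups on one reacting carbon and an oxazole ring on another: `C[C:3](C)=[S+:7][O-:2].c1coc([C:9]#[CH:8])n1>>C[C:3]1(C)[S:7][O:2][C:9](c2ncco2)=[CH:8]1`. As drawn, from left to right, this step is a 1,3-dipolar cycloaddition of a sulfine (a thiocarbonyl oxide) to an alkyne.

The sulfine `C[C:3](C)=[S+:7][O-:2]` has a three-atom chain of C3, S7 and O2, with the two methyl groups on the carbon end. C3 is drawn double-bonded to S7, with a formal plus charge on S7 and a formal minus charge on O2. The alkyne `[CH:8]#[C:9]c1ncco1` is a terminal one: C8 carries a hydrogen, and C9 carries the oxazole ring through the ring carbon that lies between the ring oxygen and the ring nitrogen. The product `C[C:3]1(C)[CH:8]=[C:9](c2ncco2)[O:2][S:7]1` is one neutral molecule with a five-membered ring made of sulfur, oxygen and three carbons. Two bonds form: C3-C8 joins the dimethyl carbon of the sulfine to the hydrogen-bearing alkyne carbon, and O2-C9 joins the sulfine oxygen to the alkyne carbon that bears the oxazole. C3-S7 drops to a single bond, which leaves C3 a saturated carbon on the product side. The C8-C9 triple bond is drawn as the double bond of the new ring, with the oxazole on the end next to O2. The formal charges on S7 and O2 are gone from the product as drawn.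

Everything here is at B3LYP-D3(BJ)/def2-SVP in the gas phase, the geometries and harmonic frequencies too; both reaction energies are differences between the separate, relaxed molecules of the two sides, product side less reactant side; in this class two molecules become one; each species counts as an ideal gas at 1 atm, 298.15 K. This step has an electronic reaction energy of -60.9 kcal/mol; in free energy it stands at -43.9 kcal/mol: a correction of +17.0 kcal/mol. By itself the entropy term is +13.8 kcal/mol: of two molecules' translation and rotation only one molecule's is left in the product; beside the entropy term stands +3.2 kcal/mol of zero-point energy and thermal enthalpy. Leaving the class aside and counting all 22,021 computed steps in which two molecules become one, none larger than 28 non-hydrogen atoms, the middle one of the corrections is +18.1 kcal/mol; four in five stay between +16.1 kcal/mol and +19.7 kcal/mol; a step of an unknown class can go by this: add 18.1 kcal/mol to its electronic reaction energy, give or take 2.0 kcal/mol. That count is mostly of cycloadditions, though, and a whole class of any kind can lie outside its margin, often at about 15 kcal/mol. The 679 steps counted for this class have their median correction at +17.8 kcal/mol, and four in five of the corrections lie between +16.3 kcal/mol and +19.2 kcal/mol; this step lies inside that range. Knowing the class sharpens the estimate: add 17.8 kcal/mol to the electronic reaction energy of a further step to reach the one in free energy, margin 1.5 kcal/mol, that range's farthest reach from its median; neither margin says how accurate a reaction energy is at this level: each measures the spread of the correction. Here the rule by the count of molecules yields -42.8 kcal/mol and the calculation -43.9 kcal/mol: a gap of 1.1 kcal/mol, inside that rule's margin of 2.0 kcal/mol. By the class's rule the estimate is -60.9 kcal/mol plus 17.8 kcal/mol, or -43.1 kcal/mol: a gap of 0.8 kcal/mol to the computed -43.9 kcal/mol, inside that rule's margin of 1.5 kcal/mol; of the two the class's rule lands nearer. A basis as small as def2-SVP describes oxidised sulfur poorly. This step's electronic reaction energy is better taken from ωB97M-V/def2-TZVP, which on the same geometries gives -50.3 kcal/mol.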